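`[N-:1]=[N+:9]=[O:8].CC(=O)OC[CH:6]=[C:2](C)C`

Start with the bonds, and keep the labels in view. Two new bonds have to be made: O8-C2 forms and N1-C6 forms. Nothing is broken outright. Look at the two molecules. One is `[N-:1]=[N+:9]=[O:8]`, three atoms in a row, with N1 at one end, O8 at the other end and N9 in the middle. The other is `CC(=O)OC[CH:6]=[C:2](C)C`, an alkene whose carbon C2 carries two methyl groups, while C6 carries one hydrogen and the methylene group that leads to the acetate ester. What happens to the bonds already there? C2-C6 drops to a single bond, and so does O8-N9. Follow the atoms round and you get the product `CC(=O)OC[C@H:6]1[N:1]=[N:9][O:8][C:2]1(C)C`, where N1, N9, O8, C2 and C6 are joined in a cycle. At the saddle point the reacting atoms form a ring of five atoms. Written out whole, the step is `[N-:1]=[N+:9]=[O:8].CC(=O)OC[CH:6]=[C:2](C)C>>CC(=O)OC[C@H:6]1[N:1]=[N:9][O:8][C:2]1(C)C`.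

Where do the geometries come from? The saddle point and the minima on both sides were optimised at B3LYP-D3(BJ)/def2-SVP, and every other level you will meet is a single point on those geometries. Now you can ask the questions that matter. How high is the barrier? How does the number differ from one level to the next? To read any energy you need the convention: barriers are counted from the separated molecules; unless something else is named they are given in electronic energy, in the gas phase, at B3LYP-D3(BJ)/def2-SVP.

At the geometry's own level the climb comes out as a barrier in electronic energy above the separated molecules at B3LYP-D3(BJ)/def2-SVP in the gas phase that comes to 23.4 kcal/mol. On the far side of it lies a reaction energy of -9.2 kcal/mol in electronic energy between the separate, relaxed molecules of the two sides at B3LYP-D3(BJ)/def2-SVP in the gas phase.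

Which level is next? Take the one whose name differs only in the basis set. The single points give a barrier in electronic energy above the separated molecules at B3LYP-D3(BJ)/6-31G(d)//B3LYP-D3(BJ)/def2-SVP in the gas phase that comes to 21.8 kcal/mol. Set against the starting level, in electronic energy in the gas phase, the change from B3LYP-D3(BJ)/def2-SVP to B3LYP-D3(BJ)/6-31G(d)//B3LYP-D3(BJ)/def2-SVP lowers the barrier, counted from the separated molecules, by 1.5 kcal/mol. For the whole step you find a reaction energy of -13.3 kcal/mol in electronic energy between the separate, relaxed molecules of the two sides at B3LYP-D3(BJ)/6-31G(d)//B3LYP-D3(BJ)/def2-SVP in the gas phase.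

Now turn to the second pair of names, and begin with the basis set you already know. Here the calculation yields a barrier in electronic energy above the separated molecules at ωB97X-D/def2-SVP//B3LYP-D3(BJ)/def2-SVP in the gas phase that comes to 28.0 kcal/mol. As for the shift, in electronic energy in the gas phase, the change from B3LYP-D3(BJ)/def2-SVP to ωB97X-D/def2-SVP//B3LYP-D3(BJ)/def2-SVP raises the barrier, counted from the separated molecules, by 4.6 kcal/mol. Product against reactants, this gives a reaction energy of -13.7 kcal/mol in electronic energy between the separate, relaxed molecules of the two sides at ωB97X-D/def2-SVP//B3LYP-D3(BJ)/def2-SVP in the gas phase.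

One level is left. What does it say about the step as a whole? It returns a reaction energy of -9.2 kcal/mol in electronic energy between the separate, relaxed molecules of the two sides at ωB97X-D/def2-TZVP//B3LYP-D3(BJ)/def2-SVP in the gas phase. And the barrier? You get a barrier in electronic energy above the separated molecules at ωB97X-D/def2-TZVP//B3LYP-D3(BJ)/def2-SVP in the gas phase that comes to 32.4 kcal/mol. Against the level of the geometries, in electronic energy in the gas phase, the change from B3LYP-D3(BJ)/def2-SVP to ωB97X-D/def2-TZVP//B3LYP-D3(BJ)/def2-SVP raises the barrier, counted from the separated molecules, by 9.0 kcal/mol.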